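Two furans are set against the same partner, `N#C/[CH:2]=[CH:5]\C#N`: `CC[c:3]1[cH:7][cH:8][cH:9]o1` in the ethyl member and `CS[c:3]1[cH:7][cH:8][cH:9]o1` in the methylthio member. Everything else as drawn is shared. The varied group sits directly on a reacting atom: C3, a ring carbon next to the ring oxygen and one of the two furan carbons that gain a bond. The other such carbon, C9, carries hydrogen, and each alkene carbon, C2 and C5, carries one cyano group. C3-C2 and C9-C5 form, and the reacting atoms make a ring of six atoms, exo in both members.

From these structures the forecaster reasoned that the barrier would depend on how well the furan could push electron density toward the forming bonds. The forecaster expected C3-C2 to trail C9-C5 and to leave cationic character on C3. It reasoned that the ethyl group would offer only weak help. The forecaster thought that the sulfur lone pair would push considerably harder into the ring and would relieve an electron-deficient C3. It also thought that ground-state conjugation would temper that advantage. The forecaster concluded that the methylthio member would have the lower barrier, by a stated gap.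

Energies are given in electronic energy at ωB97M-V/def2-TZVP//B3LYP-D3(BJ)/def2-SVP in the gas phase, unless something else is named, and a barrier is counted from the separated molecules. The blind forecast that the methylthio member would have the lower barrier does not hold: the barrier in electronic energy above the separated molecules at ωB97M-V/def2-TZVP//B3LYP-D3(BJ)/def2-SVP in the gas phase for the ethyl member, 14.1 kcal/mol, is lower than that for the methylthio member, 15.8 kcal/mol. As for the size of the difference, the blind forecast of 1.5 kcal/mol for the gap by which the methylthio member would lie below the other, both barriers taken in electronic energy above the separated molecules at ωB97M-V/def2-TZVP//B3LYP-D3(BJ)/def2-SVP in the gas phase, came out 3.2 kcal/mol too large. Read from one member to the other, the barrier in electronic energy above the separated molecules at ωB97M-V/def2-TZVP//B3LYP-D3(BJ)/def2-SVP in the gas phase of the methylthio member lies 1.7 kcal/mol above that of the ethyl member.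

The two transition states come next, and charges are IAO charges and bond orders are Wiberg bond orders in the IAO basis, at B3LYP-D3(BJ)/def2-SVP. On position along the path, the transition state is central in both members. Two quantities can be taken at once: the two members are about the same in the mean share of their change in bond order that the two forming bonds have made and the charge on C9, all at the transition state.

The changed group stands on C3. The atom to ask about next is C3 itself, one end of C3-C2. In the calculation, the charge on C3 at the transition state of the ethyl member, 0.24 e, is more positive than that at the transition state of the methylthio member, 0.10 e. C2 is the other end of that bond. There, the charge on C2 at the transition state of the ethyl member, -0.21 e, is more positive than that at the transition state of the methylthio member, -0.26 e. How evenly do the two forming bonds change? The synchronicity at the transition state of the ethyl member, 0.88, is larger than that at the transition state of the methylthio member, 0.60. Within the methylthio member, at the transition state of the methylthio member, C3-C2 is less advanced than C9-C5.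

The step ends in `CC[C@@:3]12[CH:7]=[CH:8][C@@H:9](O1)[C@@H:5](C#N)[C@H:2]2C#N` and `CS[C@:3]12[CH:7]=[CH:8][C@H:9](O1)[C@H:5](C#N)[C@@H:2]2C#N`, with C7-C8 drawn as a double bond. On the energy of the whole step, the reaction energy in electronic energy between the separate, relaxed molecules of the two sides at ωB97M-V/def2-TZVP//B3LYP-D3(BJ)/def2-SVP in the gas phase for the ethyl member, -14.7 kcal/mol, is lower than that for the methylthio member, -12.2 kcal/mol. On the level used for the geometries, the barrier in electronic energy above the separated molecules at B3LYP-D3(BJ)/def2-SVP in the gas phase for the ethyl member, 12.5 kcal/mol, and that for the methylthio member, 11.9 kcal/mol, are about the same.

How does the charge on C2 at the transition state go with the barrier in this pair?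

In this pair the lower barrier in electronic energy above the separated molecules at ωB97M-V/def2-TZVP//B3LYP-D3(BJ)/def2-SVP in the gas phase goes with the less negative charge on C2 at the transition state.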